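`[cH:6]1[cH:2][n:3][n:5][cH:10][n:11]1.CC(C)(C)[CH:9]=[CH2:8]>>CC(C)(C)[C@H:9]1[C@@H:10]2[N:5]=[N:3][C@@H:2]([CH:6]=[N:11]2)[CH2:8]1`

`[cH:6]1[cH:2][n:3][n:5][cH:10][n:11]1.[CH2:8]=[CH2:9]>>[CH:6]1=[N:11][C@@H:10]2[N:5]=[N:3][C@H:2]1[CH2:8][CH2:9]2`

Taken from left to right as drawn, each of the two reactions is a Diels-Alder reaction of an azine with an alkene or allene.

One group is swapped between the two drawings: C9 carries tert-butyl in the tert-butyl member and hydrogen in the hydrogen member. On the left-hand side of each reaction stand two molecules. One is the six-membered ring with three nitrogens, running C6, C2, N3, N5, C10, N11 and back to C6. The other is the alkene, with its double bond between C8 and C9. On the right-hand side stands one molecule, a cage in which two bridgehead carbons, C2 and C10, are joined by three bridges of two atoms each: N3-N5, C6-N11 and C8-C9. In both reactions two new bonds form, C2-C8 and C10-C9, and no bond breaks. C8-C9 drops to a single bond. N3-N5 rises to a double bond, and so does C6-N11. C2-N3, N5-C10, C10-N11 and C6-C2 each drop to a single bond. The swapped group sits directly on an atom whose bonds change, on both sides of the arrow: on the left-hand side on the alkene carbon C9, on the right-hand side on the bridge carbon C9, which is now bonded to the bridgehead C10.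

The same structures, those optimised at B3LYP-D3(BJ)/def2-SVP, are used at both levels; the four reaction energies are electronic energies, computed for the gas phase; which member has the lower, that is the more negative, reaction energy is said only for differences above 1.0 kcal/mol; either member's reaction energy is a difference between the separate, relaxed molecules of the two sides: right-hand side less left-hand side.

Taken at B3LYP-D3(BJ)/def2-SVP, the reaction energy is -15.5 kcal/mol in the tert-butyl member's case and -18.0 kcal/mol in the hydrogen member's: the hydrogen member is lower in reaction energy by 2.5 kcal/mol.

The tert-butyl member's reaction energy at ωB97M-V/def2-TZVP amounts to -18.6 kcal/mol, the hydrogen member's to -21.1 kcal/mol; the hydrogen member's reaction energy is the lower of the two, by 2.5 kcal/mol.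

Subtracting the tert-butyl member's reaction energy from the hydrogen member's gives the energy of a formal exchange: the hydrogen member's reaction forwards, the tert-butyl member's backwards.

The step from B3LYP-D3(BJ)/def2-SVP to ωB97M-V/def2-TZVP changes the reaction energy of the tert-butyl member by -3.1 kcal/mol and that of the hydrogen member by -3.1 kcal/mol; the difference is -2.5 kcal/mol both times: unchanged to the tenth.

The count for this class covers 319 pairs built from 277 reactions: a reaction energy shifts by 3.7 kcal/mol in the median, a difference by 0.6 kcal/mol (sizes only); eight in ten differences change by 1.2 kcal/mol at most; 233 pairs can be ranked at B3LYP-D3(BJ)/def2-SVP, and at ωB97M-V/def2-TZVP the ranking is unchanged in 198, reversed in 1 and lost, as too close, in 34; the pairs counted for the class include this pair.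

For one more pair from the class, estimate the difference at ωB97M-V/def2-TZVP by the one at B3LYP-D3(BJ)/def2-SVP; eight times out of ten the two lie within 1.2 kcal/mol; of the 233 ranked pairs the ranking survives in 198; for a single reaction energy the median shift is 3.7 kcal/mol: at least twice a difference's 0.6 kcal/mol; the counts compare one setting with the other and give no verdict on either level.

The rule holds exactly here: the difference is the same to the tenth at both settings; the hydrogen member stays the lower member, at B3LYP-D3(BJ)/def2-SVP and at ωB97M-V/def2-TZVP.

How often such an estimate holds was counted on some computed cases of the class; for further cases it may hold less often.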